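Which groups sit on the reacting atoms? In `COC(OC)[C:2]1=[CH:3][CH2:1][C:7]1=O>>COC(OC)[C:2]([CH:3]=[CH2:1])=[C:7]=O`, C2 carries a dimethoxymethyl group, C7 carries the carbonyl oxygen, C3 carries one hydrogen and C1 carries two.

As drawn, from left to right, this step is an electrocyclic ring opening of a cyclobutenone to a vinylketene.

What is the molecule on the left? It is a four-membered ring that holds a ketone carbonyl and one carbon-carbon double bond. Within that ring, C7 is bonded to C1 and to C2, C2 is double-bonded to C3, and C3 is bonded to C1.

What is the molecule on the right? It is an open chain. C7 stands between C2 and the oxygen and is double-bonded to each of them. C2 carries the dimethoxymethyl group and C3, while C3 and C1 make up a vinyl group that ends in a methylene.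

Which bonds differ between the two sides? No two atoms that are apart on the left are bonded anew on the right. C7-C1 breaks. C2-C3 drops to a single bond. C3-C1 rises to a double bond, and C7-C2 rises to a double bond.

Both levels are run on one set of geometries, from B3LYP-D3(BJ)/def2-SVP; the comparison is of electronic energies in the gas phase; each reaction energy is taken between the reactant and the product, each at its lowest located minimum. This step's reaction energy reads -5.9 kcal/mol at B3LYP-D3(BJ)/def2-SVP and -7.4 kcal/mol at B3LYP-D3(BJ)/def2-TZVP: a shift of -1.5 kcal/mol. Over 919 counted steps of this class, the shift has its median at -1.8 kcal/mol; -2.9 kcal/mol to -0.7 kcal/mol holds eight of ten; this step is among those counted and lies inside that span. With a further step of this class in hand, take 1.8 kcal/mol off the value at B3LYP-D3(BJ)/def2-SVP, and the result estimates that step's reaction energy at B3LYP-D3(BJ)/def2-TZVP, give or take 1.1 kcal/mol (how far that span reaches from its median); it is the shift's spread that the margin measures: how near either level comes to the true value is another matter. On this step: -5.9 kcal/mol less 1.8 kcal/mol gives -7.7 kcal/mol, where B3LYP-D3(BJ)/def2-TZVP gives -7.4 kcal/mol; the two values lie 0.3 kcal/mol apart, inside the margin.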